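In `CC[C:4]1=[CH:1][O:6][C:3]1(C)C>>CC[C:4]([CH:1]=[O:6])=[C:3](C)C`, the bond that has to break is O6-C3, while O6-C1 and C4-C3 each rise to a double bond. As drawn, from left to right, this step is a four-electron ring opening of a 2H-oxete. The left side is an oxete, a four-membered ring of one oxygen and three carbons. O6 is bonded to C1 and C3, C4 is bonded to both C1 and C3, and C1-C4 is the double bond of the ring. C3 carries two methyl groups, C4 an ethyl group and C1 one hydrogen. The right side is an open chain, an aldehyde with O6 as its carbonyl oxygen and C1 as its carbonyl carbon. C1-C4 drops to a single bond, and it links the aldehyde group to C4. The new carbon-carbon double bond C4-C3 has the ethyl group and the aldehyde group at C4, and both methyl groups at C3. Only the level of the energy changes: the geometries are those of B3LYP-D3(BJ)/def2-SVP; all energies are electronic energies in the gas phase; a reaction energy is the difference between the reactant and the product, each at its lowest located minimum. At B3LYP-D3(BJ)/def2-SVP this step's reaction energy is -23.0 kcal/mol; at B3LYP-D3(BJ)/def2-TZVP it is -23.7 kcal/mol: the reaction energy shifts by -0.7 kcal/mol. Within the class, over 319 counted steps, the shift has its median at -0.9 kcal/mol; -1.8 kcal/mol to -0.1 kcal/mol holds eight of ten; this step is among those counted and lies inside that span. Given a further step of the class, take 0.9 kcal/mol off its reaction energy at B3LYP-D3(BJ)/def2-SVP to estimate the one at B3LYP-D3(BJ)/def2-TZVP; the margin is 0.9 kcal/mol, that span's farthest reach from its median; what the margin covers is the shift's spread among the counted steps, not the error of either level. On this step: -23.0 kcal/mol less 0.9 kcal/mol gives -23.9 kcal/mol; the calculation at B3LYP-D3(BJ)/def2-TZVP has -23.7 kcal/mol, 0.2 kcal/mol away, inside the margin.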